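Let us begin with what the forecaster could see, and what it could not. It had the structures, the bonds that change, the level and the medium in front of it; it had no number from the calculation. We put the same drawing on the board: `C[C:2](=[O:8])[CH:7]=[C:5]=[O:10].Fc1ccc([CH:1]=[O:4])cc1>>C[C:2]1=[CH:7][C:5](=[O:10])[O:4][C@H:1](c2ccc(F)cc2)[O:8]1`. As drawn, from left to right, this step is a [4+2] cycloaddition of an alpha-oxoketene with a carbonyl compound to a 1,3-dioxin-4-one. Partner A is `C[C:2](=[O:8])[CH:7]=[C:5]=[O:10]`, which bears C2, C5, C7, O8 and O10, and partner B is `[O:4]=[CH:1]c1ccc(F)cc1`, which bears C1 and O4.

Let us walk along partner A with a finger. The methyl group sits on C2, and C2 carries the ketone oxygen O8. C2 is joined to C7, C7 is joined to C5, and C5 carries O10 at the end of the ketene. Partner B is an aldehyde: C1 carries O4 and a fluorinated aryl ring. Two bonds form, O8-C1 and C5-O4. The drawn product is a six-membered ring. In the drawing, O8-C2 drops to a single bond, C2-C7 rises to a double bond, C7-C5 drops to a single bond and C1-O4 drops to a single bond.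

Now the forecaster's reasoning, in the order it went. The forecaster thought of C5 as a strongly electrophilic carbon, drawn on by the conjugated ketone. The natural first event should then be attack of a lone pair of O4 on C5. O8 was thought to be a weak nucleophile, and the aryl ring was thought to moderate C1. The second bond should therefore lag far behind. The forecaster pictured a transition state with C5-O4 already fairly short and O8-C1 long. The ketene end should be so reactive that the barrier would be low. The forecaster judged that the forming bonds would stand far from their final values and that the transition state would lie early on the path.

We turn to the calculation, and first to the energy of the saddle point. The level is PBE0-D3(BJ)/def2-SVP//B3LYP-D3(BJ)/def2-SVP in the gas phase and the energies are given in electronic energy, unless something else is named; a barrier is counted from the separated molecules. The calculation gives a barrier of 6.2 kcal/mol in electronic energy above the complex of the two partners at PBE0-D3(BJ)/def2-SVP//B3LYP-D3(BJ)/def2-SVP in the gas phase. A second count of the same climb comes to a barrier of -1.6 kcal/mol in electronic energy above the separated molecules at PBE0-D3(BJ)/def2-SVP//B3LYP-D3(BJ)/def2-SVP in the gas phase. The blind forecast of 9.0 kcal/mol for the barrier in electronic energy above the separated molecules at PBE0-D3(BJ)/def2-SVP//B3LYP-D3(BJ)/def2-SVP in the gas phase lies 10.6 kcal/mol over the calculated value. The separated molecules first bind to a complex that lies 7.8 kcal/mol below them; the saddle point lies above that complex and below the separated molecules: hence the minus sign. Keep basis-set superposition in mind: with a double-zeta basis, partners that sit close use each other's basis functions, so the complex and the saddle point both come out a few kcal/mol too low relative to the separated molecules.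

Beyond the saddle point, the step runs on to a -35.4 kcal/mol reaction energy in electronic energy between the separate, relaxed molecules of the two sides at PBE0-D3(BJ)/def2-SVP//B3LYP-D3(BJ)/def2-SVP in the gas phase.

How is the saddle point paid for? We ask what each partner spends to reach its shape there. The electronic distortion energy of partner B at B3LYP-D3(BJ)/def2-SVP in the gas phase, 1.2 kcal/mol, is smaller than that of partner A, 13.5 kcal/mol. Against that stands an electronic interaction energy of -16.5 kcal/mol between the two distorted partners at the transition state at B3LYP-D3(BJ)/def2-SVP in the gas phase. On the board next go the HOMO of partner A at -7.1 eV at B3LYP-D3(BJ)/def2-SVP and the LUMO of partner B at -2.0 eV at B3LYP-D3(BJ)/def2-SVP. The gap from the HOMO of partner B to the LUMO of partner A at B3LYP-D3(BJ)/def2-SVP, 5.6 eV, is larger than the gap from the HOMO of partner A to the LUMO of partner B at B3LYP-D3(BJ)/def2-SVP, 5.1 eV.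

Now the two new bonds, one at a time. The optimised structure has O8-C1 at 2.28 Å at the transition state. The forecast of 2.50 Å for O8-C1 is 0.22 Å longer than the calculated value. The other new bond has C5-O4 at 2.02 Å. The forecast of 1.80 Å for C5-O4 is 0.22 Å shorter than the calculated value. For scale, the finished molecule has O8-C1 at 1.43 Å at the product end of the path and C5-O4 at 1.39 Å.

Next we want a count of the bonding at the saddle point. Charges are IAO charges and bond orders are Wiberg bond orders in the IAO basis, at B3LYP-D3(BJ)/def2-SVP. Along the chain of partner A we see O8-C2 with a bond order of 1.67 at the transition state, C2-C7 with a bond order of 1.17 and C7-C5 with a bond order of 1.48. The ketene end has C5-O10 with a bond order of 2.02, and the aldehyde has C1-O4 with a bond order of 1.65. Between the molecules, partner B has given up 0.10 e of charge at the transition state, and partner A has taken up 0.10 e of charge at the transition state.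

That leaves the new bonds themselves, counted the same way. The bond order of O8-C1 at the transition state, 0.12, is smaller than that of C5-O4, 0.25. O8-C1 has made 13% of its change in bond order at the transition state, and C5-O4 has made 25% of its change in bond order. The two forming bonds have made 19% of their change in bond order on average. The blind forecast that the transition state would be early holds: the transition state is early. This step's reaction energy is better taken from ωB97M-V/def2-TZVP, which on the same geometries gives -27.4 kcal/mol. For steps of this kind ωB97M-V/def2-TZVP puts the barrier above the complex of the two partners about 5 kcal/mol higher than PBE0-D3(BJ)/def2-SVP does, which would make it about 11 kcal/mol for this step.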